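In `CC(=O)/[CH:8]=[N+:3](/C)[O-:1].FC(F)(F)C[C:5]#[CH:4]>>CC(=O)[C@H:8]1[N:3](C)[O:1][CH:4]=[C:5]1CC(F)(F)F`, C8 of the nitrone carries an acetyl group and a hydrogen, N3 carries a methyl group and the positive formal charge, and O1 carries the negative formal charge. On the alkyne, C4 is the terminal carbon and bears a hydrogen, and C5 bears a trifluoroethyl group.

As drawn, from left to right, this step is a 1,3-dipolar cycloaddition of a nitrone to an alkyne.

Two bonds form, C8-C5 and O1-C4, and a ring of five atoms closes. C8-N3 drops to a single bond, and the product keeps a double bond between C5 and C4.

From the structures one would expect both partners to be electron-poor. The forecaster reasoned that the acetyl group would pull density out of the nitrone and that the trifluoroethyl group would withdraw weakly through its methylene. Such a pair should be neither strongly accelerated nor strongly retarded. The forecaster judged that a mild electronic mismatch would raise the barrier a little. The forecaster reasoned that trading an alkyne pi bond and the nitrone pi system for two new single bonds should make the step strongly downhill. The weak oxygen-nitrogen single bond in the ring was thought to temper that gain.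

For the height of the climb, unless the sentence names something else, read every energy as electronic energy at ωB97M-V/def2-TZVP on geometries from B3LYP-D3(BJ)/def2-SVP in the gas phase and every barrier as measured from the separated molecules. The saddle point stands at a barrier of 10.2 kcal/mol at ωB97M-V/def2-TZVP//B3LYP-D3(BJ)/def2-SVP in the gas phase, in electronic energy, above the separated molecules. The blind forecast of 18.0 kcal/mol for the barrier in electronic energy above the separated molecules at ωB97M-V/def2-TZVP//B3LYP-D3(BJ)/def2-SVP in the gas phase came out 7.8 kcal/mol too high.

The kind of energy is a choice of its own. Zero-point energy brings a barrier of 11.2 kcal/mol at ωB97M-V/def2-TZVP//B3LYP-D3(BJ)/def2-SVP in the gas phase, in electronic energy with zero-point energy, above the separated molecules. Enthalpy comes next, with a barrier of 10.8 kcal/mol at ωB97M-V/def2-TZVP//B3LYP-D3(BJ)/def2-SVP in the gas phase, in enthalpy, above the separated molecules. The step to free energy brings a barrier of 24.5 kcal/mol at ωB97M-V/def2-TZVP//B3LYP-D3(BJ)/def2-SVP in the gas phase, in free energy (harmonic, 1 atm), above the separated molecules.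

The treatment of low modes after Grimme gives each vibration an entropy between that of a harmonic oscillator and that of a free rotor, closer to the rotor the softer the vibration, while zero-point energy and enthalpy stay harmonic. This treatment gives a barrier of 25.2 kcal/mol at ωB97M-V/def2-TZVP//B3LYP-D3(BJ)/def2-SVP in the gas phase, in free energy (low modes after Grimme, 1 atm), above the separated molecules. A change of standard state gives a barrier of 22.6 kcal/mol at ωB97M-V/def2-TZVP//B3LYP-D3(BJ)/def2-SVP in the gas phase, in free energy (harmonic, 1 M), above the separated molecules. The same change, applied to the low-mode treatment, gives a barrier of 23.4 kcal/mol at ωB97M-V/def2-TZVP//B3LYP-D3(BJ)/def2-SVP in the gas phase, in free energy (low modes after Grimme, 1 M), above the separated molecules.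

The starting point of the count is the remaining choice. The calculation gives a barrier of 18.4 kcal/mol at ωB97M-V/def2-TZVP//B3LYP-D3(BJ)/def2-SVP in the gas phase, in electronic energy, above the complex of the two partners. The corresponding free-energy count gives a barrier of 20.5 kcal/mol at ωB97M-V/def2-TZVP//B3LYP-D3(BJ)/def2-SVP in the gas phase, in free energy (harmonic, 1 M), above the complex of the two partners.

The path ends at the product. The step has a reaction energy of -43.7 kcal/mol at ωB97M-V/def2-TZVP//B3LYP-D3(BJ)/def2-SVP in the gas phase, in electronic energy, between the minima at the two ends of the path. The same minima carry a reaction energy of -39.1 kcal/mol at B3LYP-D3(BJ)/def2-SVP in the gas phase, in electronic energy, between the minima at the two ends of the path. The step also has a reaction energy of -51.9 kcal/mol at ωB97M-V/def2-TZVP//B3LYP-D3(BJ)/def2-SVP in the gas phase, in electronic energy, between the separate, relaxed molecules of the two sides. The blind forecast of -40.0 kcal/mol for the reaction energy in electronic energy between the separate, relaxed molecules of the two sides at ωB97M-V/def2-TZVP//B3LYP-D3(BJ)/def2-SVP in the gas phase came out 11.9 kcal/mol too high.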